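Bonds to make and break in `[H]/[N:1]=[CH:6]/[N:9](O)[CH2:2]C>>C[CH2:2][NH:1]/[CH:6]=[N:9]/O`: C2-N1 is the one to make, C2-N9 the one to break. The steps classed with this one are steps that start from one molecule, taken from a public data set and computed anew; they share one pattern of bonds with it: a carbon-nitrogen bond forms, a carbon-nitrogen bond breaks, a carbon-nitrogen single bond becomes a double bond and a carbon-nitrogen double bond becomes a single bond. The class takes in which changing bonds share an atom and leaves out all else in a structure; in size the members go up to 9 non-hydrogen atoms. The reactant is a single open-chain molecule built on the backbone N1, C6, N9. N1 is a terminal nitrogen carrying one hydrogen and double-bonded to C6. C6 carries one hydrogen of its own and a single bond to N9. N9 is the substituted end of the backbone, with three single bonds: to C6, to a hydroxyl oxygen and to C2. C2 is the methylene carbon of an ethyl group, with a methyl group as its other substituent. N1 and N9 are both bonded to C6, while C2 is bonded to N9 alone. In the step, C2-N9 breaks and C2-N1 forms, C6-N1 drops to a single bond and N9-C6 rises to a double bond. At the saddle point the reacting atoms C2, N1, C6 and N9 make a ring of four atoms. New in the product are the ethyl group on N1, now a secondary nitrogen with one hydrogen, and the double bond from C6 to N9, which leaves N9 with the hydroxyl oxygen as its other substituent. The two barriers told here count from the minimum at the reactant end of the path; in this class one molecule passes through the saddle point; all at B3LYP-D3(BJ)/def2-SVP in the gas phase, the geometries and harmonic frequencies too. To the electronic barrier is added the change in zero-point energy, the energy that a molecule's vibrations keep even at absolute zero. This step's barrier goes from 69.5 kcal/mol in electronic energy to 66.8 kcal/mol with zero-point energy: by -2.7 kcal/mol. Over 76 counted steps of the class: a median correction of -2.2 kcal/mol, -3.1 kcal/mol to -1.5 kcal/mol for four in five; this step's correction lies inside that range. An estimate for a further step of the class: its electronic barrier with 2.2 kcal/mol taken off, give or take 0.9 kcal/mol; at least four counted steps in five bear that out. Tried on this step: 69.5 kcal/mol with 2.2 kcal/mol taken off comes to 67.3 kcal/mol; the calculation gives 66.8 kcal/mol: 0.5 kcal/mol off, inside the margin.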